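Exam question: for the step `O=[CH:1][O:7]C[CH:9]=[O:6]>>O=[CH:1][O:6][C@H:9]1C[O:7]1`, which bonds change, how high is the barrier, where does the transition state lie, and in what sequence do the bonds move?

Answer. Start with the structures as drawn. In the reactant `[O:6]=[CH:9]C[O:7][CH:1]=O`, C1 is a formyl carbon: it carries one hydrogen, a doubly bonded oxygen and the singly bonded O7. On its other side O7 is joined to a methylene carbon. That methylene carbon is joined to C9, the carbon of an aldehyde group whose oxygen is O6. The chain therefore has C1 at one end and C9 at the other, with O7 and the methylene carbon between them. In the product `O=[CH:1][O:6][C@H:9]1C[O:7]1` the formyl group stands on O6, O6 is singly bonded to C9, and C9, the methylene carbon and O7 make up a three-membered ring. Two bonds must form, C9-O7 and O6-C1, and one must break, O7-C1, while O6-C9 drops to a single bond. No second molecule takes part in the step as drawn.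

From these structures one would expect a demanding step. The forecaster reasoned that the neutral molecule would have to manage everything unassisted. It reasoned that three events would have to be paid for: attack of a weakly basic carbonyl oxygen on C1, cleavage of O7-C1 and closure of the three-membered ring. The forecaster concluded that these demands would fix the height of the barrier. The forecaster pictured O6 adding to C1 as an opening stage. Cleavage of O7-C1 and closure of C9-O7 should then make up a second stage. The forecaster argued that C9-O7 could form only once O7 had left C1 and that O7-C1 should therefore change before C9-O7. The forecaster judged that O6 would be a poor nucleophile. It concluded that the transition state should be late, closer in form to the product than to the open reactant.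

To put numbers on these points, the path is followed from the reactant end towards the product end. For all that comes, energies are given in electronic energy at B3LYP-D3(BJ)/def2-SVP in the gas phase, unless something else is named, and a barrier is counted from the minimum at the reactant end of the path. Throughout, bond orders are Wiberg bond orders in the IAO basis.

The bonds to watch are C9-O7, O6-C1 and O7-C1. Near the start of the stretch where they change, the calculation places the atoms as follows: at 1% of the stretch of the path in which the bonds change the electronic energy at B3LYP-D3(BJ)/def2-SVP in the gas phase is 18.1 kcal/mol above the minimum at the reactant end of the path, with C9-O7 at 2.24 Å (bond order 0.03), O6-C1 at 2.35 Å (0.05), O7-C1 at 1.39 Å (0.98).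

Where does the transition state lie? The transition state comes at 48% of the stretch of the path in which the bonds change. The blind forecast that the transition state would be late does not hold: judged by how far the bond changes have come, the transition state is central.

At this saddle point the reacting atoms C1, O7, C9 and O6 form a ring of four atoms. What do the three bonds look like in that ring? At 48% of the stretch of the path in which the bonds change the electronic energy at B3LYP-D3(BJ)/def2-SVP in the gas phase is 63.4 kcal/mol above the minimum at the reactant end of the path, with C9-O7 at 1.77 Å (bond order 0.50), O6-C1 at 1.76 Å (0.46), O7-C1 at 1.84 Å (0.43).

How high is the climb to this point? The climb comes out as a barrier of 63.4 kcal/mol in electronic energy above the minimum at the reactant end of the path at B3LYP-D3(BJ)/def2-SVP in the gas phase. Beside it stands a barrier of 62.1 kcal/mol in electronic energy above the minimum at the reactant end of the path at ωB97M-V/def2-TZVP//B3LYP-D3(BJ)/def2-SVP in the gas phase. As to the height, the blind forecast of 52.0 kcal/mol for the barrier in electronic energy above the minimum at the reactant end of the path at B3LYP-D3(BJ)/def2-SVP in the gas phase came out 11.4 kcal/mol too low.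

Do the bonds change together or one after the other? Each bond can be read by the place on the path where it has gone through its midpoint. O7-C1 is half changed at 41% of the stretch of the path in which the bonds change; C9-O7 is half changed at 49% of that stretch; O6-C1 is half changed at 53% of that stretch. At the transition state, O6-C1 is less advanced than O7-C1. The forecast that O6 would add to C1 before the cleavage of O7-C1 does not hold. Concerning the sequence of cleavage and ring closure, the blind forecast that O7-C1 would change before C9-O7 along the path has the numbers leaning its way: they put O7-C1 ahead, though not by enough on every measure for a firm call. The forecast that the path would run in two stages does not hold: the path has a single stage.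

Past the saddle point, the same three bonds are worth reading once more, at the far limit of the stretch. The calculation has at 99% of the stretch of the path in which the bonds change the electronic energy at B3LYP-D3(BJ)/def2-SVP in the gas phase is 32.5 kcal/mol above the minimum at the reactant end of the path, with C9-O7 at 1.40 Å (bond order 0.95), O6-C1 at 1.38 Å (0.95), O7-C1 at 2.50 Å (0.02).

At 99% of that stretch the path is not yet at its end: the energy there lies 9.7 kcal/mol above the minimum at the product end of the path. The step as a whole has a reaction energy in electronic energy between the minima at the two ends of the path at B3LYP-D3(BJ)/def2-SVP in the gas phase that comes to 22.8 kcal/mol.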